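`N#C[C:9]1=[C:5](C#N)[C@:2]2(c3ccccc3)[CH:7]=[CH:8][C@H:11]1[CH2:1][CH2:3]2`

Cyano groups sit on C5 and C9, and a phenyl group sits on C2, in the reaction `N#C[C:9]1=[C:5](C#N)[C@:2]2(c3ccccc3)[CH:7]=[CH:8][C@H:11]1[CH2:1][CH2:3]2>>N#C[c:9]1[c:5](C#N)[c:2](-c2ccccc2)[cH:7][cH:8][cH:11]1.[CH2:1]=[CH2:3]`. The step drawn here, read from left to right, is a retro-Diels-Alder loss of an alkene from a bicyclooctadiene to an arene. The reactant `N#C[C:9]1=[C:5](C#N)[C@:2]2(c3ccccc3)[CH:7]=[CH:8][C@H:11]1[CH2:1][CH2:3]2` has two bridgehead carbons, C2 and C11: C2 carries the phenyl group and C11 carries a hydrogen atom. Three two-carbon bridges join them. The first is C5-C9, a double bond with one cyano group on each end, in which C5 is bonded to C2 and C9 to C11. The second is C8-C7, a double bond with one hydrogen atom on each end, in which C7 is bonded to C2 and C8 to C11. The third is C1-C3, a saturated link of two methylene groups, in which C3 is bonded to C2 and C1 to C11. Each pair of bridges closes a six-membered ring, so the bicyclic skeleton holds three such rings. Two bonds break, C2-C3 and C11-C1, and both tie the saturated bridge to the bridgeheads. C1-C3 rises to a double bond, and that bridge leaves as ethene `C=C`. C2-C5, C2-C7, C9-C11 and C11-C8 are single bonds in the reactant and gain double-bond character, while C5-C9 and C8-C7 start as double bonds and end as ring bonds of the arene. The new benzene ring of `N#C[c:9]1[cH:11][cH:8][cH:7][c:2](-c2ccccc2)[c:5]1C#N` consists of C2, C5, C9, C11, C8 and C7: C2 bears the phenyl group, C5 and C9 bear the cyano groups, and C7, C8 and C11 bear one hydrogen atom each. On geometries from B3LYP-D3(BJ)/def2-SVP throughout: electronic energies in the gas phase, with barriers from the reactant at its lowest located minimum. From B3LYP/def2-SVP to B3LYP-D3(BJ)/def2-SVP this step's barrier goes from 29.1 kcal/mol to 28.2 kcal/mol: by -0.9 kcal/mol. Among the 78 steps of its class computed alike the median move is -1.0 kcal/mol; between -1.5 kcal/mol and -0.8 kcal/mol lie eight of ten: this step lies inside that span. A next step of this class computed alike: its barrier at B3LYP/def2-SVP plus the class's median, give or take 0.5 kcal/mol, is what to expect at B3LYP-D3(BJ)/def2-SVP: it held in eight of ten or more of these steps. Tried on this step: 28.1 kcal/mol expected, 28.2 kcal/mol found at B3LYP-D3(BJ)/def2-SVP: off by 0.1 kcal/mol, inside the allowance.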